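Let us put `N/[N:9]=[N:2]/[C:5](N)=[N+:3]=[CH-:8]` on the board next to `N[n:9]1[cH:8][n:3][c:5](N)[n:2]1` and start where the forecaster started. The forecaster thought of a ring closure in which C8 would attack N9. It reasoned that only one sigma bond would have to be made and that nothing would have to be cleaved. The cost, in the forecaster's view, should lie in bending the C5-N3-C8 unit and in turning C8 toward N9. The forecaster argued that negative charge on C8 and an electrophilic N9 should keep the climb low. It reasoned that the amino groups on N9 and on C5 should help as well. The forecaster judged that the closure should release a lot of energy, and it inferred that the transition state should look like the open chain, with the new contact still long. To the forecaster, distorting the dipole unit was the main penalty, and it expected a barrier typical of quick cyclisations of this class.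

Now we go through the drawing ourselves. The chain runs C8, N3, C5, N2, N9, and the N9-C8 bond forms, so a five-membered ring closes. The formal charges, minus on C8 and plus on N3, are gone in the product as drawn.

We begin with geometry. The optimised saddle point has an N9-C8 distance of 2.62 Å at the transition state, and at the other end we find an N9-C8 distance of 1.35 Å at the product end of the path. On that distance, the blind forecast of 2.20 Å for N9-C8 at the transition state came out 0.42 Å too short.

Next we ask how much bonding goes with such a separation. One convention beforehand: by bond order is meant the Wiberg bond order in the IAO basis, by charge the IAO charge, at B3LYP-D3(BJ)/def2-SVP. The calculation finds an N9-C8 bond order of 0.18 at the transition state, and N9-C8 has covered 9% of the way to its product bond order. Around the chain we read a C8-N3 bond order of 1.84, a C5-N2 bond order of 1.15 and an N9-N2 bond order of 1.59. For the two ends that meet, we set each charge beside its starting value. Carbon carries -0.21 e on C8 at the reactant end of the path and then -0.17 e on C8 at the transition state. Nitrogen carries -0.04 e on N9 at the reactant end of the path and then -0.04 e on N9 at the transition state. Where does the saddle point sit along the path? The blind forecast that the transition state would be early holds: this is an early transition state.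

Only now do we turn to energies, and we fix the terms: unless something else is named, an energy here is an electronic energy at M06-2X/def2-TZVP on geometries from B3LYP-D3(BJ)/def2-SVP in the gas phase, and a barrier is counted from the minimum at the reactant end of the path. For the whole closure the computed result is a -74.9 kcal/mol reaction energy in electronic energy between the minima at the two ends of the path at M06-2X/def2-TZVP//B3LYP-D3(BJ)/def2-SVP in the gas phase. The height of the saddle point we take at three levels, one at a time. We write down a barrier of 1.3 kcal/mol in electronic energy above the minimum at the reactant end of the path at B3LYP-D3(BJ)/def2-SVP in the gas phase. Beside it goes a barrier of 1.4 kcal/mol in electronic energy above the minimum at the reactant end of the path at ωB97M-V/def2-TZVP//B3LYP-D3(BJ)/def2-SVP in the gas phase. The third entry on the board is a barrier of 2.7 kcal/mol in electronic energy above the minimum at the reactant end of the path at M06-2X/def2-TZVP//B3LYP-D3(BJ)/def2-SVP in the gas phase. Against this number, the blind forecast of 11.0 kcal/mol for the barrier in electronic energy above the minimum at the reactant end of the path at M06-2X/def2-TZVP//B3LYP-D3(BJ)/def2-SVP in the gas phase came out 8.3 kcal/mol too high.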